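What can be read off the drawing before any energy is asked for? The diene `CC[C:5]1=[CH:4][CH:7]=[CH:3]C1` is a five-membered ring that carries an ethyl group on C5, while C4, C7 and C3 each carry a hydrogen. The partner `[CH2:6]=[CH:9]C=O` has an aldehyde group on C9 and a plain methylene end at C6. The bonds C5-C6 and C3-C9 form, and C5 ends up as a bridgehead bearing four carbon neighbours in `CC[C@]12C=C[C@H](C1)[C@@H](C=O)C2`. At the saddle point the reacting atoms form a ring of six, endo, with the aldehyde partner s-cis.

How high would one place the climb from this alone? The forecaster reasoned that the ring locks the diene in its reactive shape, so that nothing should have to be paid for reaching it. It thought that the aldehyde group should make the alkene a good acceptor and that the ethyl group should act as a weak donor. The forecaster judged that joining C5 to the unsubstituted C6 would cost something electronically. For the reaction energy, the forecaster argued that two pi bonds traded for two sigma bonds should release much energy, and it reasoned that the quaternary bridgehead would take a bit of that away.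

What must be fixed before a number means anything? In what follows, energies are given in electronic energy at ωB97M-V/def2-TZVP//B3LYP-D3(BJ)/def2-SVP in the gas phase, unless something else is named, and a barrier is counted from the separated molecules. With that settled, the calculation gives a 12.4 kcal/mol barrier in electronic energy above the separated molecules at ωB97M-V/def2-TZVP//B3LYP-D3(BJ)/def2-SVP in the gas phase. On the height of the saddle point, the blind forecast of 14.0 kcal/mol for the barrier in electronic energy above the separated molecules at ωB97M-V/def2-TZVP//B3LYP-D3(BJ)/def2-SVP in the gas phase came out 1.6 kcal/mol too high, which counts as a hit. The blind forecast of -33.0 kcal/mol for the reaction energy in electronic energy between the separate, relaxed molecules of the two sides at ωB97M-V/def2-TZVP//B3LYP-D3(BJ)/def2-SVP in the gas phase came out 4.5 kcal/mol too low.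

Which number appears if the geometries stay and the level is changed? Side by side, on the geometries optimised at B3LYP-D3(BJ)/def2-SVP, the saddle point's and those of the minima on both sides, the barrier in electronic energy above the separated molecules in the gas phase comes to 6.7 kcal/mol at B3LYP-D3(BJ)/def2-SVP, 8.6 kcal/mol at M06-2X/6-31G(d), 4.1 kcal/mol at PBE0-D3(BJ)/def2-SVP, 12.3 kcal/mol at ωB97X-D/6-311+G(d,p) and 12.4 kcal/mol at ωB97M-V/def2-TZVP. Taking the geometry's own level as reference, set against B3LYP-D3(BJ)/def2-SVP, PBE0-D3(BJ)/def2-SVP//B3LYP-D3(BJ)/def2-SVP lowers the barrier, counted from the separated molecules, by 2.5 kcal/mol, both in electronic energy in the gas phase. Next, set against B3LYP-D3(BJ)/def2-SVP, M06-2X/6-31G(d)//B3LYP-D3(BJ)/def2-SVP raises the barrier, counted from the separated molecules, by 1.9 kcal/mol, both in electronic energy in the gas phase. Finally, set against B3LYP-D3(BJ)/def2-SVP, ωB97X-D/6-311+G(d,p)//B3LYP-D3(BJ)/def2-SVP raises the barrier, counted from the separated molecules, by 5.6 kcal/mol, both in electronic energy in the gas phase.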